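Which bonds have to be made and broken in `C1[CH2:3][CH:1]1[CH2:4][OH:6]>>C1[CH2:3][CH2:4][CH:1]1[OH:6]`, and what barrier does this step carry?

The bonds that change in this step: a carbon-carbon bond forms, a carbon-oxygen bond forms, a carbon-carbon bond breaks and a carbon-oxygen bond breaks; the members of its class, steps that start from one molecule, drawn from two public data sets and recomputed here, share this pattern. In the steps of one class the same bonds change and the same ones share an atom; the members have at most 10 non-hydrogen atoms.

Two bonds have to be made and two broken: C4-C3 forms, O6-C1 forms, C1-C3 breaks and O6-C4 breaks. The reactant is cyclopropylmethanol, a neutral molecule with a three-membered carbon ring. C1 is the methine carbon of that ring: it bears one hydrogen, and beyond its ring bonds it carries the side-chain carbon C4. C3 is a ring methylene carbon, bonded to C1 and to the third ring carbon, which carries no label. C4 is a methylene carbon with two hydrogens, and it holds O6, the oxygen of a hydroxyl group. Each of C1, C3 and C4 is a saturated carbon, and the drawing shows no formal charge and no multiple bond. The product is cyclobutanol: its ring of four carbon atoms is new, C4 is now a ring methylene carbon beside C3, and C1 now bears the hydroxyl oxygen O6 and one hydrogen.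

Geometries from B3LYP-D3(BJ)/def2-SVP; on them electronic energies in the gas phase, barriers from the minimum at the reactant end of the path. Between B3LYP-D3(BJ)/def2-SVP and ωB97M-V/def2-TZVP this step's barrier moves by +4.5 kcal/mol: from 93.5 kcal/mol to 98.0 kcal/mol. Over 95 steps of the class, computed alike, that change has a median of +4.9 kcal/mol; its middle eight tenths run from +1.5 kcal/mol to +8.1 kcal/mol: this step lies inside that span. An estimate for a next step of the class computed alike: its barrier at B3LYP-D3(BJ)/def2-SVP and the class's median on top, 3.4 kcal/mol either way, for the barrier at ωB97M-V/def2-TZVP; eight of ten or more of the counted steps bear that out. With nothing added this step's barriers at B3LYP-D3(BJ)/def2-SVP and at ωB97M-V/def2-TZVP lie 4.5 kcal/mol apart; adding the median gives 98.4 kcal/mol and leaves 0.4 kcal/mol: within the allowance. This step is one of the 95 steps counted.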